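Which bonds change in the step `CC[CH:5]C[S@+](=N)([O-])CC[C@H](N)C(=O)O.O=C([CH:6]=[CH2:9])OC>>CC[C@@H:5](C[S@+](=N)([O-])CC[C@H](N)C(=O)O)[CH2:9][CH:6]C(=O)OC`, what are their lengths at the transition state, and how high does the barrier lie?

One bond has to form, C5-C9, and none breaks, while C9-C6 turns into a single bond. C5 carries one hydrogen, an ethyl group and a methylene group that joins it to the sulfur; that sulfur bears oxygen, nitrogen and the amino acid chain. C9 is the unsubstituted methylene end of the methyl acrylate, and its neighbour C6 bears the ester group. In the product C5 has four neighbours, and C6 has three: one hydrogen, C9 and the ester carbon. The change drawn is an addition of a carbon radical to an alkene that carries an acceptor group.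

How close are C5 and C9 at the transition state, and how long is C9-C6 there? The calculation places C5-C9 measuring 2.26 Å in the transition state, beside C9-C6 measuring 1.36 Å at the saddle point. For comparison, the second of these bonds shows C9-C6 at 1.32 Å at the path's reactant end and C9-C6 measuring 1.48 Å at the product end of the path. The bond between the two partners comes to C5-C9 measuring 1.55 Å in the path's last minimum.

How high is the barrier, and what is the energy balance of the step? Gas-phase electronic energy is meant, counted from the two partners' complex. The energies and coordinates were computed with OrbMol v2, a neural network potential. In the calculation the step has a 6.1 kcal/mol barrier. Its overall balance is a -21.5 kcal/mol reaction energy, from one end of the path to the other. The start is one located arrangement of the partners, in one conformer, which need not be the lowest. The potential was trained to match ωB97M-V in def2-TZVPD.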